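`C/[N:3]=[CH:8]/[CH:4]=[CH:2]\[O:9][C:7](=O)C1CC1`

A methyl group sits on N3 and a cyclopropane ring on the carbonyl carbon C7 in the step `C/[N:3]=[CH:8]/[CH:4]=[CH:2]\[O:9][C:7](=O)C1CC1>>C[N:3](/[CH:8]=[CH:4]\[CH:2]=[O:9])[C:7](=O)C1CC1`. The step drawn here, read from left to right, is a 1,5-shift of an acyl group from oxygen to nitrogen. The reactant joins an imine and an enol ester in one chain: N3 is doubly bonded to C8, which bears one hydrogen and is joined to C4; C4 is doubly bonded to C2, drawn with C8 and O9 cis to each other; C2 bears one hydrogen and is singly bonded to O9, and O9 carries the acyl carbon C7, which also bears a carbonyl oxygen. The N3-C7 bond forms and the O9-C7 bond breaks. Along the chain, N3-C8 drops to a single bond, C8-C4 rises to a double bond, C4-C2 drops to a single bond and C2-O9 rises to a double bond. The product is an amide whose nitrogen N3 bears the methyl group, the acyl carbon C7 and C8; C2 and O9 now form an aldehyde group, and the new double bond C8-C4 holds N3 and C2 cis. Geometries from B3LYP-D3(BJ)/def2-SVP; on them electronic energies in the gas phase, barriers from the reactant at its lowest located minimum. This step's barrier reads 12.3 kcal/mol at B3LYP-D3(BJ)/def2-SVP and 14.5 kcal/mol at B3LYP-D3(BJ)/def2-TZVP, a move by +2.2 kcal/mol. The 146 steps of its class computed alike show +2.0 kcal/mol in the median for that change, eight of ten between +0.8 kcal/mol and +2.7 kcal/mol: this step lies inside that span. For a next step of this class computed alike: add the class's median to the barrier at B3LYP-D3(BJ)/def2-SVP and allow for 1.2 kcal/mol: in eight of ten or more of these steps the sum lay that near the barrier at B3LYP-D3(BJ)/def2-TZVP. If nothing is added, this step's barrier at B3LYP-D3(BJ)/def2-SVP is 2.2 kcal/mol off the one at B3LYP-D3(BJ)/def2-TZVP; with the median added the sum reads 14.3 kcal/mol and misses by 0.2 kcal/mol: within the allowance. This step is itself among the 146 steps counted.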